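A: Here is the step as drawn for the difluoromethyl member: `C/[N:4]=[C:5](\C)[O:3][c:8]1ccccc1C(F)F>>C[N:4]([C:5](C)=[O:3])[c:8]1ccccc1C(F)F`. O3 links the ring carbon C8 to C5. C5 carries a methyl group and N4 carries another. The difluoromethyl group stands on the ring carbon next to C8.

B: And the other member?

A: Its reactant is `CCC(=O)c1ccccc1O/C(C)=N/C`. A propanoyl group stands on that same ring position, and everything else is unchanged.

B: So the varied group sits on no atom that gains or loses a bond?

A: It sits next to one. C8-N4 forms and C8-O3 breaks. O3-C5 rises to a double bond and C5-N4 drops to a single bond.

B: What would one expect from the structures alone?

A: The forecaster reasoned that attack of N4 on C8 would give the step the character of a nucleophilic aromatic substitution. It reasoned that negative charge would then collect on the ring. The propanoyl group was expected to take up that charge by conjugation. The difluoromethyl group was expected to pull only through the sigma framework. The forecaster concluded that the propanoyl member would have the lower barrier, and it guessed a figure for the gap. Barriers are counted from the reactant at its lowest located minimum; unless something else is named they are given in electronic energy, in the gas phase, at ωB97M-V/def2-TZVP//B3LYP-D3(BJ)/def2-SVP. The blind forecast that the propanoyl member would have the lower barrier holds: the barrier in electronic energy above the reactant at its lowest located minimum at ωB97M-V/def2-TZVP//B3LYP-D3(BJ)/def2-SVP in the gas phase for the propanoyl member, 34.4 kcal/mol, is lower than that for the difluoromethyl member, 38.5 kcal/mol. As for the size, the blind forecast of 4.0 kcal/mol for the gap by which the propanoyl member would lie below the other, both barriers taken in electronic energy above the reactant at its lowest located minimum at ωB97M-V/def2-TZVP//B3LYP-D3(BJ)/def2-SVP in the gas phase, came out 0.1 kcal/mol too small, which counts as a hit.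

B: What does the swap of group do to the barrier, from one member to the other?

A: The barrier in electronic energy above the reactant at its lowest located minimum at ωB97M-V/def2-TZVP//B3LYP-D3(BJ)/def2-SVP in the gas phase of the difluoromethyl member lies 4.1 kcal/mol above that of the propanoyl member.

B: Now the transition states. Where do you look next?

A: At the bond arriving on C8, the atom beside the varied group. The bond orders are of Wiberg's kind, in the IAO basis and the charges are IAO charges, at B3LYP-D3(BJ)/def2-SVP. In the calculation, C8-N4 at the transition state of the difluoromethyl member, 1.80 Å, is longer than that bond at the transition state of the propanoyl member, 1.76 Å.

B: And the bond that breaks?

A: C8-O3 at the transition state of the propanoyl member, 1.57 Å, is shorter than that bond at the transition state of the difluoromethyl member, 1.67 Å.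

B: Which of the two is further along in the propanoyl member?

A: C8-N4 is further along than C8-O3 at the transition state of the propanoyl member. For the position on the path, the transition state is central in both members.

B: What charges sit on C8, O3 and N4?

A: The charge on C8 at the transition state of the difluoromethyl member, 0.25 e, is more negative than that at the transition state of the propanoyl member, 0.28 e. At the oxygen, the charge on O3 at the transition state of the difluoromethyl member, -0.40 e, is more negative than that at the transition state of the propanoyl member, -0.35 e. For the nitrogen, the charge on N4 at the transition state of the propanoyl member, -0.20 e, and that at the transition state of the difluoromethyl member, -0.20 e, are about the same.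

B: Where does the step end?

A: The reaction energy in electronic energy between the separate, relaxed molecules of the two sides at ωB97M-V/def2-TZVP//B3LYP-D3(BJ)/def2-SVP in the gas phase for the propanoyl member, -18.9 kcal/mol, and that for the difluoromethyl member, -19.2 kcal/mol, are about the same.

B: Does the C8-O3 distance at the transition state go along with the barrier here?

A: In this pair the lower barrier in electronic energy above the reactant at its lowest located minimum at ωB97M-V/def2-TZVP//B3LYP-D3(BJ)/def2-SVP in the gas phase goes with the shorter C8-O3 distance at the transition state.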